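`CN=[C:3]=[N:4]C(C)C.C[C:8](=[O:9])[OH:7]`

Question: which bonds change when the two molecules drawn here become one, and what does the calculation give for this step? An isopropyl group sits on N4 of the carbodiimide `CN=[C:3]=[N:4]C(C)C`, next to the central carbon C3, and a methyl group sits on its other nitrogen. A methyl group also sits on C8 of the carboxylic acid `C[C:8](=[O:9])[OH:7]`, where O9 is the carbonyl oxygen and O7 is the hydroxyl oxygen that carries H7. The whole step as drawn is `CN=[C:3]=[N:4]C(C)C.C[C:8](=[O:9])[OH:7]>>C/N=[C:3](/[NH:4]C(C)C)[O:9][C:8](C)=[O:7]`. As drawn, from left to right, this step is an addition of a carboxylic acid to a carbodiimide over a ring of six, giving the O-acylisourea. The right-hand side holds one molecule, `C/N=[C:3](/[NH:4]C(C)C)[O:9][C:8](C)=[O:7]`, and it contains every atom of the two molecules on the left. Two bonds are new on this side. N4-H7 forms, which places H7 on the nitrogen with the isopropyl group. C3-O9 forms, and this is the one new link between the carbon skeletons of the two starting molecules. One bond is gone: O7-H7 breaks. Within the old acid group the two oxygens trade roles: O9-C8 drops to a single bond and C8-O7 rises to a double bond. O9 is now the oxygen that bridges C8 and C3, and O7 is the carbonyl oxygen of the acyl group. At the carbodiimide carbon, N4-C3 drops to a single bond. The class is one in which two molecules become one; a reaction energy here is the product side's energy less the reactant side's, taken between the separate, relaxed molecules of the two sides; the level is B3LYP-D3(BJ)/def2-SVP in the gas phase, for geometries and harmonic frequencies too. A correction of +2.6 kcal/mol leads from this step's reaction energy of -20.9 kcal/mol in electronic energy to -18.3 kcal/mol with zero-point energy. Every vibration keeps some energy even at absolute zero, its zero-point energy, and the correction is the change of that energy; two molecules end as one, so free motion has turned into further vibrations, and the product side holds more zero-point energy. Whatever the class, over 30,156 computed steps in which two molecules become one, the largest with 28 non-hydrogen atoms, the corrections have their median at +4.5 kcal/mol; +3.4 kcal/mol to +5.6 kcal/mol holds four in five; a step of an unknown class can go by the rule by the count of molecules: add 4.5 kcal/mol to its electronic reaction energy, with a margin of 1.1 kcal/mol. That count is mostly of cycloadditions, though, and a whole class of any kind can lie outside its margin. In this one class 71 steps are counted: median correction +2.7 kcal/mol, four fifths of them between +2.5 kcal/mol and +3.0 kcal/mol; this step lies inside that range. The class's own rule puts the reaction energy with zero-point energy of a further step of the class at its electronic reaction energy plus 2.7 kcal/mol, margin 0.3 kcal/mol, and at least four in five of the counted corrections lie that near the median; such a margin covers the correction alone and says nothing of how accurate either reaction energy is. The rule by the count of molecules, worked on this step, gives -16.4 kcal/mol where the calculation has -18.3 kcal/mol: 1.9 kcal/mol apart, outside that rule's margin of 1.1 kcal/mol. With the class's median instead, -20.9 kcal/mol plus 2.7 kcal/mol makes -18.2 kcal/mol, 0.1 kcal/mol away from the computed -18.3 kcal/mol, inside the class's margin of 0.3 kcal/mol; of the two the class's rule lands nearer.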